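Start with the groups, class, as you see them in `O=[N+]([O-])/[CH:3]=[CH:4]/[CH:9]=[CH2:8].N#C[C:7]#[C:6]C#N>>N#C[C:7]1=[C:6](C#N)[C@H:3]([N+](=O)[O-])[CH:4]=[CH:9][CH2:8]1`. On the left stands a chain of four carbons, C3, C4, C9 and C8, with a nitro group on C3 and a methylene end at C8. Its partner is a carbon-carbon triple bond between C6 and C7, and each of these two carbons carries a cyano group. What has to change? C8-C7 forms and C3-C6 forms. C9-C4 rises to a double bond, while C8-C9 and C4-C3 each drop to a single bond and C6-C7 drops from a triple to a double bond. The product is drawn with a six-membered ring.

As drawn, from left to right, this step is a Diels-Alder reaction with an alkyne as the dienophile.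

What would you guess from the drawing alone? The forecaster reasoned that both partners were electron-poor and would make a mismatched, slow pairing. It reasoned that the alkyne would still be a very reactive partner. The nitro group should add a penalty to the barrier, and reaching the s-cis shape of the diene should add a further cost. For the energy of reaction, the forecaster expected an exothermic step because two pi bonds would give way to two new sigma bonds. The lost conjugation of the nitro group should trim that a little.

How high is the climb, then? Before any number, note that the level is ωB97M-V/def2-TZVP//B3LYP-D3(BJ)/def2-SVP in the gas phase, the energies are given in electronic energy and a barrier is counted from the separated molecules, unless something else is named. The calculation finds a barrier of 20.6 kcal/mol in electronic energy above the separated molecules at ωB97M-V/def2-TZVP//B3LYP-D3(BJ)/def2-SVP in the gas phase. The blind forecast of 17.0 kcal/mol for the barrier in electronic energy above the separated molecules at ωB97M-V/def2-TZVP//B3LYP-D3(BJ)/def2-SVP in the gas phase proved 3.6 kcal/mol too low.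

Where do you start counting? Start from the complex and you read a barrier of 20.2 kcal/mol in electronic energy above the complex of the two partners at ωB97M-V/def2-TZVP//B3LYP-D3(BJ)/def2-SVP in the gas phase. And for the method that gave the geometries? The barrier in electronic energy at B3LYP-D3(BJ)/def2-SVP in the gas phase counted from the complex of the two partners and that counted from the separated molecules lie 0.6 kcal/mol apart, which counts as about the same. The depth of the complex is no sharp number here: in a double-zeta basis close partners borrow each other's basis functions, and that lowers both the complex and the transition state by a few kcal/mol against the separated molecules.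

Now keep the structures and change the method. Level after level on the same structures (the saddle point and the minima on both sides, from B3LYP-D3(BJ)/def2-SVP), the barrier in electronic energy above the separated molecules in the gas phase reads 16.1 kcal/mol at B3LYP-D3(BJ)/def2-SVP, 20.6 kcal/mol at M06-2X/def2-TZVP, 22.4 kcal/mol at ωB97X-D/def2-TZVP and 20.6 kcal/mol at ωB97M-V/def2-TZVP. How far does each new method move the number? Set against B3LYP-D3(BJ)/def2-SVP, M06-2X/def2-TZVP//B3LYP-D3(BJ)/def2-SVP raises the barrier, counted from the separated molecules, by 4.5 kcal/mol; both barriers are in electronic energy in the gas phase. Likewise, set against B3LYP-D3(BJ)/def2-SVP, ωB97X-D/def2-TZVP//B3LYP-D3(BJ)/def2-SVP raises the barrier, counted from the separated molecules, by 6.3 kcal/mol; both barriers are in electronic energy in the gas phase.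

Last, surround the molecules with a continuum. At B3LYP-D3(BJ)/def2-SVP, in electronic energy, a conductor-like polarizable continuum model of toluene in place of the gas phase lowers the barrier, counted from the separated molecules, by 1.4 kcal/mol; at B3LYP-D3(BJ)/def2-SVP, in electronic energy, the SMD (solvation model based on density) continuum model of toluene in place of the gas phase moves the barrier, counted from the separated molecules, by 0.6 kcal/mol: the two values count as about the same. Now take the second medium. At B3LYP-D3(BJ)/def2-SVP, in electronic energy, a conductor-like polarizable continuum model of acetonitrile in place of the gas phase lowers the barrier, counted from the separated molecules, by 2.9 kcal/mol; at B3LYP-D3(BJ)/def2-SVP, in electronic energy, the SMD (solvation model based on density) continuum model of acetonitrile in place of the gas phase lowers the barrier, counted from the separated molecules, by 3.6 kcal/mol.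

Where does the step lead? The path shows a -66.3 kcal/mol reaction energy in electronic energy between the minima at the two ends of the path at ωB97M-V/def2-TZVP//B3LYP-D3(BJ)/def2-SVP in the gas phase. It also shows a -61.0 kcal/mol reaction energy in electronic energy between the minima at the two ends of the path at B3LYP-D3(BJ)/def2-SVP in the gas phase. The two sides have a -65.9 kcal/mol reaction energy in electronic energy between the separate, relaxed molecules of the two sides at ωB97M-V/def2-TZVP//B3LYP-D3(BJ)/def2-SVP in the gas phase. The blind forecast of -46.0 kcal/mol for the reaction energy in electronic energy between the separate, relaxed molecules of the two sides at ωB97M-V/def2-TZVP//B3LYP-D3(BJ)/def2-SVP in the gas phase proved 19.9 kcal/mol too high.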